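The case starts from the drawn structures: `C[N-:1][N+:9]#[C:6]c1cccc(C#N)c1.CN(C)[C:2]#[N:8]>>CN(C)[c:2]1[n:1](C)[n:9][c:6](-c2cccc(C#N)c2)[n:8]1`. A methyl group sits on N1, which carries the formal negative charge, and N9, bonded to both N1 and C6, carries the formal positive charge. C6 bears a benzene ring with a cyano group in the meta position, and the reaction as drawn leaves that ring and its cyano group unchanged. At the other reactant, C2 bears a dimethylamino group, while N8 has no substituent.

Partner A is `C[N-:1][N+:9]#[C:6]c1cccc(C#N)c1`, which bears N1, C6 and N9, and partner B is `CN(C)[C:2]#[N:8]`, which bears C2 and N8. The step drawn here, read from left to right, is a 1,3-dipolar cycloaddition of a nitrile imine to a cyano group.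

Two bonds form, C6-N8 and N1-C2, and the product, `CN(C)[c:2]1[n:8][c:6](-c2cccc(C#N)c2)[n:9][n:1]1C`, contains a five-membered ring with three nitrogen atoms. C6-N9 and N8-C2 are drawn as triple bonds in the reactants and as ring bonds in the product. What, then, does the saddle point between these structures look like, and how long are the two new contacts there?

The optimised structure has a single imaginary frequency of 318i cm-1 and shows lengths of 2.00 Å for C6-N8 and 2.72 Å for N1-C2 at the transition state. In the closed ring, the calculation finds C6-N8 measuring 1.37 Å at the product end of the path and N1-C2 measuring 1.37 Å.

The charges are IAO charges and the bond orders are of Wiberg's kind, in the IAO basis, at B3LYP-D3(BJ)/def2-SVP. How far has each new bond come? The saddle point carries a bond order of 0.32 for C6-N8 at the transition state and a bond order of 0.09 for N1-C2. Put as progress, C6-N8 has covered 25% of the way to its product bond order, and N1-C2 has covered 7% of the way to its product bond order. And the two drawn triple bonds? For these, the same structure has a bond order of 1.97 for C6-N9 and a bond order of 2.50 for N8-C2.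

Where does this structure lie between reactant and product? The two forming bonds have made 16% of their change in bond order on average, and this is an early transition state. In what sequence do the new bonds change, and in how many stages? Along the path C6-N8 changes before N1-C2, and along the path the bonds change in one stage.

Which partner gives electrons on the way to the saddle point? In the computed structure, partner B has given up 0.12 e of charge at the transition state, and partner A has taken up 0.12 e of charge at the transition state. For the frontier orbitals, the gap from the HOMO of partner B to the LUMO of partner A at B3LYP-D3(BJ)/def2-SVP, 4.6 eV, is smaller than the gap from the HOMO of partner A to the LUMO of partner B at B3LYP-D3(BJ)/def2-SVP, 7.2 eV.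

How high is the barrier, and where does the step end? The setting, unless another is named: electronic energy, PBE0-D3(BJ)/def2-TZVP//B3LYP-D3(BJ)/def2-SVP, the gas phase, with a barrier measured from the complex of the two partners. The calculation gives a barrier of 10.8 kcal/mol at PBE0-D3(BJ)/def2-TZVP//B3LYP-D3(BJ)/def2-SVP in the gas phase, in electronic energy, above the complex of the two partners. The step ends with a -86.6 kcal/mol reaction energy at PBE0-D3(BJ)/def2-TZVP//B3LYP-D3(BJ)/def2-SVP in the gas phase, in electronic energy, between the minima at the two ends of the path.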